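The bonds to be made and broken are named by the atom labels of the reaction as drawn: `Fc1ccc([C:6]#[N+:9][CH2-:8])cc1.N#CC[N:4]=[CH2:2]>>N#CC[N:4]1[CH2:8][N:9]=[C:6](c2ccc(F)cc2)[CH2:2]1`. The step drawn here, read from left to right, is a 1,3-dipolar cycloaddition of a nitrile ylide to an imine. Two bonds form, C6-C2 and C8-N4, and each joins an atom of one molecule to an atom of the other. The first molecule, `[CH2-:8][N+:9]#[C:6]c1ccc(F)cc1`, is the nitrile ylide. Its C6 carries a phenyl ring with fluorine para to that carbon and is triply bonded to N9. N9 bears a formal positive charge, and C8, a methylene end attached to N9, bears a formal negative charge. The second molecule, `[CH2:2]=[N:4]CC#N`, is the imine. Its C2 is a methylene end doubly bonded to N4, and N4 carries a cyanomethyl group. The product side holds one molecule, `N#CC[N:4]1[CH2:8][N:9]=[C:6](c2ccc(F)cc2)[CH2:2]1`, with no formal charges on any atom. Its five-membered ring contains N4, C8, N9, C6 and C2. C2-N4 drops to a single bond. The triple bond at N9 appears in the ring as a double bond to C6. No atom leaves either molecule, and no connection between two atoms drawn on the reactant side is cut. With its new bond to C8, N4 is an amine nitrogen of the ring, no longer an imine nitrogen. Throughout this class two molecules become one; both reaction energies are taken between the separate, relaxed molecules of the two sides, the reactant side's energy being taken off the product side's; geometries, harmonic frequencies and energies are all computed at B3LYP-D3(BJ)/def2-SVP in the gas phase; 298.15 K, every species an ideal gas at 1 atm. This step has an electronic reaction energy of -66.2 kcal/mol; in free energy it stands at -47.0 kcal/mol: a correction of +19.2 kcal/mol. By itself the entropy term is +14.8 kcal/mol: of two molecules' translation and rotation only one molecule's is left in the product; zero-point energy and thermal enthalpy make up the other +4.4 kcal/mol of the correction. Whatever the class, over 22,021 computed steps in which two molecules become one, the largest with 28 non-hydrogen atoms, the corrections centre on a median of +18.1 kcal/mol, with four in five between +16.1 kcal/mol and +19.7 kcal/mol; for a similar step of a class not counted here: add 18.1 kcal/mol to its electronic reaction energy; margin 2.0 kcal/mol. That margin comes from the classes counted, most of them cycloadditions, and does not hold for every class: many steps that join two molecules add only about 15 kcal/mol. Counting this class alone, 45 steps give a median correction of +19.3 kcal/mol, four in five between +18.7 kcal/mol and +20.1 kcal/mol; the step told here stands inside that range. The class's rule gives a further step's reaction energy in free energy as its electronic reaction energy plus 19.3 kcal/mol, give or take 0.8 kcal/mol, that range's farthest reach from its median; the margins told here describe the correction's spread, not the reaction energy's accuracy. This step by the coarser rule: -48.1 kcal/mol, against -47.0 kcal/mol from the calculation, a gap of 1.1 kcal/mol, inside that rule's margin of 2.0 kcal/mol. With the class known, -66.2 kcal/mol plus 19.3 kcal/mol comes to -46.9 kcal/mol, which leaves 0.1 kcal/mol to the computed -47.0 kcal/mol, inside the class's margin of 0.8 kcal/mol; here the class's rule comes nearer.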